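Look at the two molecules as they are drawn. In `C[CH:3]=[O:7]` the carbonyl carbon C3 carries a methyl group and a hydrogen, and it is doubly bonded to O7. In `N[CH:4]=[O:2]` the carbonyl carbon C4 carries an amino group and a hydrogen, and it is doubly bonded to O2. The product is `C[C@H:3]1[O:2][C@@H:4](N)[O:7]1`. What has to happen on the way there? Each carbonyl oxygen must reach the carbonyl carbon of the other molecule. C3-O2 forms and O7-C4 forms. Each of the two carbonyl bonds, C3-O7 and C4-O2, drops to a single bond. At the saddle point the reacting atoms C3, O2, C4 and O7 form a ring of four atoms.

You now have the step. How high is its barrier, and how much does that number move when the level of theory changes? The saddle point and the minima on both sides were optimised at B3LYP-D3(BJ)/def2-SVP, and each of the other levels is a single point on those geometries. Before any energy, fix the convention: unless something else is named, an energy here is an electronic energy at B3LYP-D3(BJ)/def2-SVP in the gas phase, and a barrier is counted from the separated molecules.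

Take the levels one after another. According to the calculations, the barrier in electronic energy above the separated molecules in the gas phase, always with the saddle point and the minima on both sides as optimised at B3LYP-D3(BJ)/def2-SVP, comes to 34.4 kcal/mol at B3LYP-D3(BJ)/def2-SVP, 33.9 kcal/mol at M06-2X/def2-TZVP and 33.2 kcal/mol at ωB97M-V/def2-TZVP.

Now set each of the two other levels against the geometry's own level, in that order of levels. What happens on the way to the M06-2X level? The calculation finds that going from B3LYP-D3(BJ)/def2-SVP to M06-2X/def2-TZVP//B3LYP-D3(BJ)/def2-SVP, in electronic energy in the gas phase, moves the barrier, counted from the separated molecules, by 0.4 kcal/mol, which counts as about the same. And for the remaining level? Here the calculation finds that going from B3LYP-D3(BJ)/def2-SVP to ωB97M-V/def2-TZVP//B3LYP-D3(BJ)/def2-SVP, in electronic energy in the gas phase, lowers the barrier, counted from the separated molecules, by 1.2 kcal/mol.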